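`CC(=O)[CH:7]=[N+:1]=[N-:3].CC[C:4](C)=[S:2]`

What do the two molecules in this step carry at their reacting atoms, and what is new on the product side?

An acetyl group and one hydrogen sit on C7 of the diazo compound `CC(=O)[CH:7]=[N+:1]=[N-:3]`, and a methyl group and an ethyl group sit on C4, the thiocarbonyl carbon of `CC[C:4](C)=[S:2]`. The whole step as drawn is `CC(=O)[CH:7]=[N+:1]=[N-:3].CC[C:4](C)=[S:2]>>CC[C@:4]1(C)[N:3]=[N:1][C@@H:7](C(C)=O)[S:2]1`.

The step drawn here, read from left to right, is a 1,3-dipolar cycloaddition of a diazo compound to a thiocarbonyl group.

C7 is the carbon end of the diazo unit, joined by a double bond to N1, the middle nitrogen, which bears the formal plus charge; N3, the terminal nitrogen, bears the formal minus charge. The thiocarbonyl group is the double bond S2-C4.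

On the product side stands one molecule, `CC[C@:4]1(C)[N:3]=[N:1][C@@H:7](C(C)=O)[S:2]1`, with a five-membered ring of S2, C4, N3, N1 and C7. C7-S2 forms, joining the carbon end of the diazo unit to the sulfur, and N3-C4 forms, joining the terminal nitrogen to the thiocarbonyl carbon. No bond breaks as drawn. C7-N1 drops to a single bond, and S2-C4 drops to a single bond. The formal charges on N1 and N3 are gone. C4 and C7 are drawn as stereocentres in the product, each with its configuration specified.

A single level serves throughout, B3LYP-D3(BJ)/def2-SVP in the gas phase, for geometries and harmonic frequencies too; the class is one in which two molecules become one; the two reaction energies told here are taken between the separate, relaxed molecules of the two sides, as the product side's energy less the reactant side's.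

The correction of this step is +3.8 kcal/mol: its reaction energy is -21.8 kcal/mol in electronic energy and -18.0 kcal/mol with zero-point energy.

Zero-point energy is what vibrations hold even at absolute zero; one molecule made from two has more vibrations than the two had together.

Leaving the class aside and counting all 22,029 computed steps in which two molecules become one, none larger than 28 non-hydrogen atoms, the middle one of the corrections is +4.5 kcal/mol; four in five stay between +3.4 kcal/mol and +5.6 kcal/mol; for a similar step of a class not counted here: add 4.5 kcal/mol to its electronic reaction energy; margin 1.1 kcal/mol. That count is mostly of cycloadditions, though, and a whole class of any kind can lie outside its margin.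

In this class by itself 71 steps are counted: a median correction of +4.0 kcal/mol, with four in five from +3.4 kcal/mol to +4.7 kcal/mol; the step told here stands inside that range.

Knowing the class sharpens the estimate: add 4.0 kcal/mol to the electronic reaction energy of a further step to reach the one with zero-point energy, margin 0.7 kcal/mol, as far as that range reaches from the median; the two margins come from how far the corrections scatter; the error of the level itself is in neither.

Here the rule by the count of molecules yields -17.3 kcal/mol and the calculation -18.0 kcal/mol: a gap of 0.7 kcal/mol, inside that rule's margin of 1.1 kcal/mol.

The class's rule on this step: -21.8 kcal/mol plus 4.0 kcal/mol gives -17.8 kcal/mol, 0.2 kcal/mol from the computed -18.0 kcal/mol, inside the class's margin of 0.7 kcal/mol; the nearer estimate is the class's.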